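In `NCC=[CH2:8].O=[C:6]=[NH:2]>>NC/C=[CH:8]/[C:6](=O)[NH2:2]`, C6-C8 and N2-H8 have to be made and C8-H8 has to be broken: how far apart do the two computed barriers of this step lie, where does the step stand among its class, and what is to be allowed for on a next step of the class? A class here gathers steps in which the same bonds change; in this step a carbon-carbon bond forms, a hydrogen-nitrogen bond forms, a carbon-hydrogen bond breaks and a carbon-nitrogen double bond becomes a single bond; its fellow members are steps that start from two molecules, from a public data set, recomputed here. The sorting looks at the changing bonds and at which of them share an atom, at nothing beyond in the molecules; the members hold up to 10 non-hydrogen atoms. One molecule, `[CH2:8]=CCN`, is allylamine, a three-carbon chain with an amino group at one end and a carbon-carbon double bond at the other. C8 is the terminal alkene carbon and carries two hydrogens, one of them H8. The other molecule, `[NH:2]=[C:6]=O`, is isocyanic acid: C6 stands between an oxygen and N2, doubly bonded to each, and N2 carries one hydrogen. H8 passes from C8 to N2, and C6-N2 drops to a single bond. At the saddle point the reacting atoms C6, C8, H8 and N2 form a ring of four atoms. The product, `NC/C=[CH:8]/[C:6]([NH2:2])=O`, is an amide: C6 now bears C8, the carbonyl oxygen and N2, N2 bears two hydrogens, and C8 bears one hydrogen. Geometries from B3LYP-D3(BJ)/def2-SVP; on them electronic energies in the gas phase, barriers from the separated molecules. This step's barrier reads 60.8 kcal/mol at M06-2X/def2-TZVP and 59.5 kcal/mol at ωB97M-V/def2-TZVP, a move by -1.3 kcal/mol. Among the 76 steps of its class computed alike the median move is -0.9 kcal/mol; between -1.6 kcal/mol and +0.5 kcal/mol lie eight of ten: this step lies inside that span. Here the allowance outweighs the class's median move, -0.9 kcal/mol; for a next step computed alike expect the barrier at ωB97M-V/def2-TZVP within 1.4 kcal/mol of its barrier at M06-2X/def2-TZVP plus the class's median: of the steps counted, eight of ten or more bear that out. Taken as it is, this step's barrier at M06-2X/def2-TZVP misses the one at ωB97M-V/def2-TZVP by 1.3 kcal/mol; the class's median added gives a sum of 59.9 kcal/mol, 0.4 kcal/mol away: within the allowance. This step belongs to the 76 steps counted.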